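A: Take the groups next to the metal first, in this step. `[Pd+:6](<-[P:4](C(C)(C)C)(C(C)(C)C)C(C)(C)C)(<-[OH:2][B-:5]([c:3]1ccc(cc1)F)(O)O)[c:1]1c(N(c2nc(cc(n2)C)C)CC)c(cc(C(C)C)c1)OC>>[Pd:6](<-[OH:2][B:5](O)O)([c:3]1ccc(cc1)F)([c:1]1cc(C(C)C)cc(OC)c1N(CC)c1nc(cc(n1)C)C)<-[P:4](C(C)(C)C)(C(C)(C)C)C(C)(C)C`

B: Pd6 carries tri-tert-butylphosphine through P4. The second group on palladium is the aryl ring held through C1, which carries a methoxy group, an isopropyl group and, on the ring carbon beside C1, a nitrogen bearing an ethyl group and a dimethylpyrimidine ring.

A: The third contact is O2, a hydroxyl oxygen on B5. B5 also carries two further hydroxyl groups and the fluorophenyl ring through C3. Palladium is drawn with a positive charge and boron with a negative one.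

B: The drawing leaves it out, but C3 bridges B5 and Pd6 from the start. With that contact, Pd6, O2, B5 and C3 make a four-membered ring. C3 leaves B5 for Pd6.

A: What kind of step is that?

B: The step is the transmetalation of an aryl boronate to palladium.

A: Which method supplied the numbers?

B: A neural network potential named OrbMol v2 produced both geometries and energies.

A: Working from the drawing alone, the forecaster read the start as a zwitterion, with a cationic palladium held by the phosphine and the hindered aryl, and an anionic borate reaching it through O2. It saw C3 already leaning toward Pd6 in the site opposite P4, so little reorganisation seemed necessary. It took the step as an electrophilic attack of palladium on the ipso carbon, with the electron pair of C3-B5 shifting onto Pd6 through the four-membered ring while boron relaxed to planar. An electron-rich borate bond meeting a cationic metal suggested a modest barrier, with part of the cost coming from ring strain and from crowding by the tert-butyl groups and the ortho-substituted aryl. The loss of charge separation in the gas phase strongly favoured the product, it reasoned, though the lost carbon-boron bond, the two aryl groups sitting cis and the weak oxygen link to neutral boric acid offset part of that. It placed the saddle early to central, with the forming bond already near bonded and the breaking bond clearly stretched.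

B: Now the calculation. Barriers count from the starting form, in gas-phase electronic energy. It gives a barrier of 9.8 kcal/mol. The path began from a single initial conformer. The guess for the barrier, 10.0 kcal/mol, came out 0.2 kcal/mol too high.

A: And the whole step?

B: Counted from the start, the final form is 2.2 kcal/mol lower. The final form then faces a barrier of 12.0 kcal/mol for the way back. The guess for the end minus the start, -13.0 kcal/mol, turned out 10.8 kcal/mol too low.

A: What happens at the forming bond?

B: Pd6-C3 passes from 2.51 Å in the starting form to 2.17 Å at the top of the barrier and to 2.04 Å in the final form. On the forming bond at the saddle point the forecaster said 2.18 Å, which is 0.01 Å too long.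

A: And the bond to boron?

B: In the starting form C3-B5 is 1.64 Å, at the top of the barrier 1.97 Å. The guess for the breaking bond at the saddle point, 1.90 Å, came out 0.07 Å too short. In the starting form B5-O2 is 1.54 Å, at the top of the barrier 1.47 Å, in the final form 1.40 Å.

A: What arrangement does the metal take?

B: At the top of the barrier the four atoms on Pd6 pair off, C3 across from P4 and O2 across from C1. The angle C1-Pd6-C3 reads 87° at the top of the barrier, against 102° in the starting form and 82° in the final form. Pd6-P4 is 2.36 Å in the starting form, 2.41 Å at the top of the barrier and 2.50 Å in the final form. Pd6-O2 runs from 2.16 Å in the starting form to 2.22 Å at the top of the barrier. Pd6-C1 goes from 1.97 Å through 1.99 Å at the top of the barrier to 1.99 Å.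

A: What stands behind these energies?

B: The potential imitates ωB97M-V/def2-TZVPD.

A: And what lies outside this path?

B: Just this one step of the cycle was calculated.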